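Bonds to make and break in `C[C:1](C)=[CH:5][CH2:9][O:3][S@@:8](=O)c1ccc(Cl)cc1>>C[C:1](C)([CH:5]=[CH2:9])[S:8](=O)(c1ccc(Cl)cc1)=[O:3]`: C1-S8 forms, C9-O3 breaks. The step drawn here, read from left to right, is a [2,3] rearrangement of an allyl sulfinate to an allyl sulfone.

Reading the left side slowly: O3 bridges C9 and S8. S8 also carries a second oxygen and a para-chlorophenyl ring. C9 is a methylene joined to C5, and C5 is double-bonded to C1, which bears two methyl groups. On the right side, S8 is bonded to C1, to the ring and to both oxygens. C1 now carries the two methyl groups, S8 and C5, and C5 is double-bonded to the terminal carbon C9. The three-carbon unit is attached through C9 on the left and through C1 on the right, so it has swapped ends. In the same step, C1-C5 drops to a single bond, C5-C9 rises to a double bond and O3-S8 rises to a double bond. Tracing C1, C5, C9, O3 and S8 back to C1 gives the loop: at the transition state these reacting atoms form a ring of five atoms.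

What I want to pin down: how high is the saddle point, from which starting point is that height counted, how far does the number move from one level of theory to another on the same structures, and where does the step end up in energy?

Convention for these notes: unless the sentence names something else, read every energy as electronic energy at ωB97M-V/def2-TZVP on geometries from B3LYP-D3(BJ)/def2-SVP in the gas phase and every barrier as measured from the reactant at its lowest located minimum. The calculation finds a barrier that comes to 33.0 kcal/mol above the reactant at its lowest located minimum, in electronic energy at ωB97M-V/def2-TZVP//B3LYP-D3(BJ)/def2-SVP in the gas phase.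

The minimum at the reactant end of the path is a starting point of its own. From that end, the step has a barrier that comes to 33.0 kcal/mol above the minimum at the reactant end of the path, in electronic energy at ωB97M-V/def2-TZVP//B3LYP-D3(BJ)/def2-SVP in the gas phase.

Next question: the level of theory. Keeping the structures of the saddle point and of the minima on both sides as B3LYP-D3(BJ)/def2-SVP gave them, the barrier in electronic energy above the reactant at its lowest located minimum in the gas phase is 30.9 kcal/mol at B3LYP-D3(BJ)/def2-SVP, 37.7 kcal/mol at M06-2X/6-311+G(d,p), 28.0 kcal/mol at PBE0-D3(BJ)/def2-TZVP, 37.6 kcal/mol at ωB97X-D/def2-SVP and 33.0 kcal/mol at ωB97M-V/def2-TZVP.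

Each of the other levels can also be set beside the one that made the geometries. Going through them in turn, set against B3LYP-D3(BJ)/def2-SVP, M06-2X/6-311+G(d,p)//B3LYP-D3(BJ)/def2-SVP raises the barrier, counted from the reactant at its lowest located minimum, by 6.8 kcal/mol; both barriers are in electronic energy in the gas phase. Next, set against B3LYP-D3(BJ)/def2-SVP, ωB97X-D/def2-SVP//B3LYP-D3(BJ)/def2-SVP raises the barrier, counted from the reactant at its lowest located minimum, by 6.7 kcal/mol; both barriers are in electronic energy in the gas phase. And last, set against B3LYP-D3(BJ)/def2-SVP, PBE0-D3(BJ)/def2-TZVP//B3LYP-D3(BJ)/def2-SVP lowers the barrier, counted from the reactant at its lowest located minimum, by 2.9 kcal/mol; both barriers are in electronic energy in the gas phase.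

Now the end of the path. The step has a -10.3 kcal/mol reaction energy between the minima at the two ends of the path, in electronic energy at ωB97M-V/def2-TZVP//B3LYP-D3(BJ)/def2-SVP in the gas phase. The step also has a 2.7 kcal/mol reaction energy between the minima at the two ends of the path, in electronic energy at B3LYP-D3(BJ)/def2-SVP in the gas phase.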